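What happens, bond by bond, when this diazo compound meets this alkyne, and what barrier does the step carry?

Begin with the groups on the reacting atoms, as drawn: `CC[C:7](C)=[N+:9]=[N-:8].CC[C:5]#[CH:4]>>CC[C@@:7]1(C)[N:9]=[N:8][CH:4]=[C:5]1CC`. The step drawn here, read from left to right, is a 1,3-dipolar cycloaddition of a diazo compound to an alkyne.

C7 is the carbon end of the diazo unit. It carries a methyl group and an ethyl group and bears no hydrogen. C7 is joined by a double bond to N9, which holds the formal positive charge, and N9 is joined by a double bond to N8, the end atom, which holds the formal negative charge. N8 carries no substituent. The alkyne has its triple bond between C5 and C4. C5 carries an ethyl group, and C4, the end of the chain, bears one hydrogen. The two carbons that meet, C7 and C5, are thus the two that carry ethyl groups, while C4, with its single hydrogen, meets the bare N8.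

Now the bonds. Two bonds form: C7-C5 joins the two substituted carbons, and N8-C4 joins the end nitrogen to the end carbon of the alkyne. C7-N9 drops to a single bond. C5-C4 drops to a double bond. N9-N8 is drawn as a double bond on both sides of the arrow. At the saddle point the reacting atoms form a ring of five atoms.

The product `CC[C:5]1=[CH:4][N:8]=[N:9][C@:7]1(C)CC` holds a new ring of five atoms. In it, C7 bears its methyl and ethyl groups as a ring carbon with four single bonds, C5 bears its ethyl group, and C4 bears its hydrogen.

Geometries from B3LYP-D3(BJ)/def2-SVP; on them electronic energies in the gas phase, barriers from the separated molecules. From B3LYP/def2-SVP to B3LYP-D3(BJ)/def2-SVP this step's barrier goes from 18.7 kcal/mol to 11.1 kcal/mol: by -7.6 kcal/mol. Over 226 steps of the class, computed alike, that change has a median of -7.9 kcal/mol; its middle eight tenths run from -9.7 kcal/mol to -6.2 kcal/mol: this step lies inside that span. For a next step of this class computed alike: add the class's median to the barrier at B3LYP/def2-SVP and allow for 1.8 kcal/mol: so near the sum came to the barrier at B3LYP-D3(BJ)/def2-SVP in eight of ten or more of these steps. For this step the sum is 10.8 kcal/mol and the barrier at B3LYP-D3(BJ)/def2-SVP 11.1 kcal/mol: 0.3 kcal/mol apart, within the allowance.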